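Let us put both reactants on the board and read them as drawn. The hydroxy member is `N[C:8](=O)[C:6](=O)/[C:5](N)=[CH:2]/O`, the amino member is `N[C:8](=O)[C:6](=O)/[C:5](N)=[CH:2]/N`. Each has a primary amide at C8, a ketone carbon C6 bonded to it, then the alkene carbons C5 and C2, with an amino group on C5. The one thing we change is the group on C2: hydroxy in one member, amino in the other. In the product, `N[C:8](=O)[C@@H:2](O)[C:5](N)=[C:6]=O` for the hydroxy member, the amide carbon sits on C2 and C6 is a ketene carbon. So C8-C2 forms and C6-C8 breaks, and the four reacting atoms C8, C6, C5 and C2 make a ring of four at the transition state. The varied group therefore stands directly on an atom that receives a new bond.

What would one say from the structures alone? The forecaster reasoned that C2 acts as the nucleophilic partner and gives up electron density toward C8. It reasoned that a nitrogen lone pair on C2 should make up for that drain better than an oxygen lone pair. The forecaster thought the amino reactant would also be the more electron-rich alkene, which should help it reach the acyl carbon. It reasoned that the hydroxy reactant could be stabilised internally through its hydroxy hydrogen and a carbonyl oxygen, which would add to its barrier, but this premise is mistaken: as drawn, the hydroxy group lies trans to C6 across the double bond, so its hydrogen cannot reach either carbonyl oxygen.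

Now we need energies, and a word on convention: what follows is electronic energy at B3LYP-D3/TZVP in the gas phase wherever nothing else is named, with each barrier counted from the reactant as the data set optimised it on its own. The energies are the RGD1 data set's own, at B3LYP-D3/TZVP; the set assigned each saddle point to its reaction with a trained classifier and reports no path followed from any of them at a DFT level; bond orders and charges are ours, at B3LYP-D3(BJ)/def2-SVP on the data set's geometries.

On the barriers of the pair, the calculation finds that the barrier in electronic energy at B3LYP-D3/TZVP in the gas phase (above the reactant as the data set optimised it on its own) of the hydroxy member and that of the amino member lie 0.9 kcal/mol apart, which counts as about the same. On the two barriers side by side: the blind forecast that the amino member would have the lower barrier does not hold: the barrier in electronic energy at B3LYP-D3/TZVP in the gas phase (above the reactant as the data set optimised it on its own) for the amino member, 70.7 kcal/mol, and that for the hydroxy member, 71.7 kcal/mol, are about the same.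

Next we look at each saddle point. The group stands on C2. The bond to ask about is C8-C2, and here C8-C2 at the transition state of the hydroxy member, 2.06 Å, is shorter than that bond at the transition state of the amino member, 2.12 Å. Within the hydroxy member, C8-C2 at the transition state of the hydroxy member, 2.06 Å, and C6-C8, 2.05 Å, are about the same. Within the amino member, C8-C2 at the transition state of the amino member, 2.12 Å, is longer than C6-C8, 2.06 Å.

For how far the bonds have changed we need a definition: by bond order is meant the Wiberg bond order in the IAO basis, at B3LYP-D3(BJ)/def2-SVP on the data set's geometries. With that in hand, the two members are about the same in the C6-C8 distance and the mean share of their change in bond order that the two forming and breaking bonds have made, all at the transition state. On position, the transition state is central in both members. On how evenly the bonds change, the synchronicity at the transition state of the amino member, 0.74, is smaller than that at the transition state of the hydroxy member, 0.82.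

That leaves the product side of the step, where the calculation finds that the reaction energy in electronic energy at B3LYP-D3/TZVP in the gas phase (between the molecules of the two sides, each as the data set optimised it on its own) for the amino member, 23.6 kcal/mol, is higher than that for the hydroxy member, 16.5 kcal/mol.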